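`O=[N+]([O-])c1ccc([N:2]=[N+:1]=[N-:9])cc1.COC(=O)[C:6]#[N:8]`

Start with the reacting ends. On the azide, N2 carries a benzene ring with a nitro group para to it, and N9 is the bare end of the nitrogen chain. On the other molecule, C6 carries the carbonyl carbon of a methyl ester, and N8 is the bare end of the cyano group. Drawn out, with labels: `O=[N+]([O-])c1ccc([N:2]=[N+:1]=[N-:9])cc1.COC(=O)[C:6]#[N:8]>>COC(=O)[c:6]1[n:2](-c2ccc([N+](=O)[O-])cc2)[n:1][n:9][n:8]1`

The step drawn here, read from left to right, is a 1,3-dipolar cycloaddition of an organic azide to a cyano group.

Left side, two molecules. The azide is para-nitrophenyl azide, a chain of three nitrogens in the order N2, N1, N9, drawn with two double bonds, a formal plus charge on N1 and a formal minus charge on N9. Its partner is methyl cyanoformate, where the cyano group and the methoxy group share one carbonyl carbon. Right side, one molecule, `COC(=O)[c:6]1[n:8][n:9][n:1][n:2]1-c1ccc([N+](=O)[O-])cc1`, a tetrazole that holds every atom of both starting molecules. Its five-membered ring has four nitrogens and one carbon. Read round, the ring runs C6, N2, N1, N9, N8.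

Two bonds form: N2-C6 and N9-N8. C6-N8, a triple bond on the left, is a ring bond on the right. N1-N9, drawn double in the azide between the two charged nitrogens, is also a ring bond on the right, and the ring as drawn carries no formal charges. N2 has two bonded neighbours on the left and three on the right: the aryl carbon, N1 and C6. N9 and N8, each an end atom on the left, have two neighbours each on the right.

Reaction energies are differences between the separate, relaxed molecules of the two sides; one set of geometries, optimised at B3LYP-D3(BJ)/def2-SVP, serves both levels; the energies are electronic, in the gas phase. At B3LYP/def2-SVP this step's reaction energy is -23.7 kcal/mol; at B3LYP-D3(BJ)/def2-SVP it is -29.9 kcal/mol; the shift is -6.2 kcal/mol. Among the 31 steps counted for this class, the shift has a median of -6.8 kcal/mol, eight of ten from -8.5 kcal/mol to -5.7 kcal/mol; this step, one of those counted, lies inside that span. With a further step of this class in hand, the estimate of the reaction energy at B3LYP-D3(BJ)/def2-SVP is the value at B3LYP/def2-SVP less 6.8 kcal/mol, with a margin of 1.7 kcal/mol, as far as that span reaches from the median; the margin is on the shift between the two levels alone, not on how accurate either level is. For this step the rule yields -23.7 kcal/mol less 6.8 kcal/mol, that is -30.5 kcal/mol; at B3LYP-D3(BJ)/def2-SVP the calculation gives -29.9 kcal/mol; the difference, 0.6 kcal/mol, is inside the margin; without the median shift the two values lie 6.2 kcal/mol apart.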